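Start with the two carbons that do the work in `CCC[CH2:1][C:7][O:5]C>>CCC/[CH:1]=[CH:7]/[O:5]C`. C7 carries a methoxy group through O5, and its other neighbour is C1; the drawing gives C7 those two bonds and no hydrogen. C1 is a methylene carbon: it holds H1, a second hydrogen and a propyl chain, and it is joined to C7. Seen from C7, the two substituents are the methoxy group and a butyl chain whose nearest carbon is C1. The right-hand side is an enol ether built from the same atoms: six carbons, one oxygen and twelve hydrogens, arranged differently. On that side every carbon has its four bonds as drawn, counting the double bond twice, while on the left C7 has two.

As drawn, from left to right, this step is a 1,2-shift of hydrogen in a singlet carbene.

One molecule goes in and one comes out, with no partner on either side of the arrow. H1 moves from C1 to its neighbour C7: the new bond H1-C7 forms, and H1-C1 breaks. These are the two bonds to hydrogen that change, and the second hydrogen on C1 stays where it is. C1-C7, a single line on the left, rises to a double bond on the right. C7-O5 is drawn as a single line on both sides of the arrow. The propyl chain on C1 and the methyl group on O5 come through as drawn, and the bonds inside them stay off the list of changes. In the product, C7 has three neighbours, the former H1, O5 and C1, and C1 has three as well: one hydrogen, the propyl chain and C7. Each end of the new double bond thus carries one hydrogen and one substituent, the propyl chain at C1 and the methoxy group at C7. The thing to follow along the path is H1, travelling between C1 and C7.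

Counted from the minimum at the reactant end of the path, the energies are electronic, at B3LYP-D3(BJ)/def2-SVP in the gas phase; how far a bond has come is measured by the share made of its change in Wiberg bond order from end to end of the path. The barrier comes to 20.1 kcal/mol, the reaction energy to -51.1 kcal/mol. The saddle point has H1-C7 at 1.31 Å (bond order 0.47) and H1-C1 at 1.34 Å (bond order 0.44). 51%: so far, on the mean, the two forming and breaking bonds have come at the saddle point; over 74 steps of the class, computed alike, the median is 48%, and the middle eight tenths run from 38% to 52%: this step lies at the upper edge of that span, within a point of its end. Cut in two at their median reaction energy, -53.6 kcal/mol, these steps part so: the more downhill half has its saddle points at a median of 44%, the other half at 51%: in this class the bonds have come less far at the saddle points of the more downhill steps; this step is of the less downhill half. From class to class: of the 116 classes computed alike, the third whose median reaction energies are the most downhill (-107.7 kcal/mol to -31.9 kcal/mol) has its classes' saddle points at a median of 27%, the middle third 40%, the third at the uphill end (-6.0 kcal/mol to +37.8 kcal/mol) 51%; this step's class, at -53.6 kcal/mol, is of the first third; for related steps textbooks know this direction, the more downhill the earlier the saddle point, as the Hammond postulate. A next step of this step's class has 10 points to allow for around the class's median: eight of ten or more of its steps keep within that; less far the more downhill that next step is.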